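`C[N:6]([CH2:8][CH:9]=[CH2:2])[C:4](Oc1ccccc1)=[CH2:1]`

The question is how high the barrier of this step stands, and what that figure depends on. As drawn, C4 bears a phenoxy group and a double bond to the methylene end C1, and it is joined to N6. N6 bears a methyl group and an allyl group whose carbons run C8, C9, C2.

The step is `C[N:6]([CH2:8][CH:9]=[CH2:2])[C:4](Oc1ccccc1)=[CH2:1]>>C/[N:6]=[C:4](\Oc1ccccc1)[CH2:1][CH2:2][CH:9]=[CH2:8]`.

As drawn, from left to right, this step is a Claisen-type [3,3]-sigmatropic rearrangement of an allyl vinyl or allyl aryl ether, sulfide or amine.

C1-C2 forms and N6-C8 breaks. C4-N6 rises to a double bond, and C8-C9 rises to a double bond. C1-C4 drops to a single bond, and C9-C2 drops to a single bond. The transition state is a boat: the reacting atoms form a ring of six atoms.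

The forecaster expected a clearly downhill step, with a weak carbon-nitrogen single bond traded for a carbon-carbon single bond and a strong carbon-nitrogen double bond. The forecaster reasoned that the heteroatom-rich array was already polarized toward bond reorganization and that the shift should be among the easier ones of its kind. It reasoned that the boat should cost extra over a chair through eclipsing of the two halves and poorer overlap across the forming C1-C2 bond.

For the numbers, unless something else is named, barriers are counted from the reactant at its lowest located minimum and given in electronic energy, in the gas phase, at ωB97M-V/def2-TZVP//B3LYP-D3(BJ)/def2-SVP. On that convention the calculation arrives at a barrier that comes to 39.0 kcal/mol in electronic energy above the reactant at its lowest located minimum at ωB97M-V/def2-TZVP//B3LYP-D3(BJ)/def2-SVP in the gas phase. As to the height of the climb, the blind forecast of 31.0 kcal/mol for the barrier in electronic energy above the reactant at its lowest located minimum at ωB97M-V/def2-TZVP//B3LYP-D3(BJ)/def2-SVP in the gas phase lies 8.0 kcal/mol under the calculated value.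

Now the kind of energy. Taking the zero-point energy on board gives a barrier that comes to 37.6 kcal/mol in electronic energy with zero-point energy above the reactant at its lowest located minimum at ωB97M-V/def2-TZVP//B3LYP-D3(BJ)/def2-SVP in the gas phase. As an enthalpy, the step has a barrier that comes to 37.2 kcal/mol in enthalpy above the reactant at its lowest located minimum at ωB97M-V/def2-TZVP//B3LYP-D3(BJ)/def2-SVP in the gas phase. The free energy of activation is the difference in free energy between the transition state and the reactant. The harmonic treatment gives a barrier that comes to 38.5 kcal/mol in free energy (harmonic, 1 atm) above the reactant at its lowest located minimum at ωB97M-V/def2-TZVP//B3LYP-D3(BJ)/def2-SVP in the gas phase. Treating the low modes after Grimme gives a barrier that comes to 38.1 kcal/mol in free energy (low modes after Grimme, 1 atm) above the reactant at its lowest located minimum at ωB97M-V/def2-TZVP//B3LYP-D3(BJ)/def2-SVP in the gas phase. Changing the standard state gives a barrier that comes to 38.5 kcal/mol in free energy (harmonic, 1 M) above the reactant at its lowest located minimum at ωB97M-V/def2-TZVP//B3LYP-D3(BJ)/def2-SVP in the gas phase and a barrier that comes to 38.1 kcal/mol in free energy (low modes after Grimme, 1 M) above the reactant at its lowest located minimum at ωB97M-V/def2-TZVP//B3LYP-D3(BJ)/def2-SVP in the gas phase. The geometry's own level tells the same sequence in shifts. Going from electronic energy to electronic energy with zero-point energy at B3LYP-D3(BJ)/def2-SVP in the gas phase lowers the barrier, counted from the reactant at its lowest located minimum, by 1.4 kcal/mol, and going from electronic energy to enthalpy at B3LYP-D3(BJ)/def2-SVP in the gas phase lowers the barrier, counted from the reactant at its lowest located minimum, by 1.8 kcal/mol. Going from electronic energy to free energy (harmonic, 1 atm) at B3LYP-D3(BJ)/def2-SVP in the gas phase moves the barrier, counted from the reactant at its lowest located minimum, by 0.5 kcal/mol: the two values count as about the same. Going from electronic energy to free energy (low modes after Grimme, 1 atm) at B3LYP-D3(BJ)/def2-SVP in the gas phase moves the barrier, counted from the reactant at its lowest located minimum, by 0.9 kcal/mol: the two values count as about the same.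

Now the level, on unchanged geometries. The barrier in electronic energy above the reactant at its lowest located minimum in the gas phase, always with the saddle point and the minima on both sides as optimised at B3LYP-D3(BJ)/def2-SVP, comes to 34.3 kcal/mol at B3LYP-D3(BJ)/def2-SVP, 32.3 kcal/mol at B3LYP-D3(BJ)/6-31G(d), 38.9 kcal/mol at M06-2X/def2-TZVP, 40.5 kcal/mol at ωB97X-D/def2-SVP and 39.0 kcal/mol at ωB97M-V/def2-TZVP. Level by level, with B3LYP-D3(BJ)/def2-SVP as the reference, B3LYP-D3(BJ)/6-31G(d)//B3LYP-D3(BJ)/def2-SVP gives a barrier, counted from the reactant at its lowest located minimum, that is 2.0 kcal/mol lower, in electronic energy in the gas phase. Next, with B3LYP-D3(BJ)/def2-SVP as the reference, M06-2X/def2-TZVP//B3LYP-D3(BJ)/def2-SVP gives a barrier, counted from the reactant at its lowest located minimum, that is 4.6 kcal/mol higher, in electronic energy in the gas phase. Finally, with B3LYP-D3(BJ)/def2-SVP as the reference, ωB97X-D/def2-SVP//B3LYP-D3(BJ)/def2-SVP gives a barrier, counted from the reactant at its lowest located minimum, that is 6.2 kcal/mol higher, in electronic energy in the gas phase.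

What remains is where the step leads. The path shows a reaction energy of -14.7 kcal/mol in electronic energy between the minima at the two ends of the path at ωB97M-V/def2-TZVP//B3LYP-D3(BJ)/def2-SVP in the gas phase. It also shows a reaction energy of -13.5 kcal/mol in electronic energy between the minima at the two ends of the path at B3LYP-D3(BJ)/def2-SVP in the gas phase. The step closes with a reaction energy of -11.7 kcal/mol in electronic energy between the reactant and the product, each at its lowest located minimum at ωB97M-V/def2-TZVP//B3LYP-D3(BJ)/def2-SVP in the gas phase. The blind forecast of -17.0 kcal/mol for the reaction energy in electronic energy between the reactant and the product, each at its lowest located minimum at ωB97M-V/def2-TZVP//B3LYP-D3(BJ)/def2-SVP in the gas phase lies 5.3 kcal/mol under the calculated value.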